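In `CN(C)[C@@H]1[C@@H](C=O)[C@H:8]2[CH:9]=[N:2][C@:7]1(C)[N:1]=[N:6]2>>CN(C)[C@@H]1[C@@H](C=O)[CH:8]=[CH:9][N:2]=[C:7]1C.[N:6]#[N:1]` two bonds have to break, C7-N1 and N6-C8. C7 and C8 are the two bridgeheads of the bicycle, and three bridges of two atoms each run between them: N1 with N6, N2 with C9, and a pair of saturated carbons, one carrying the dimethylamino group and the other the formyl group. As the bridge of N1 and N6 leaves, N1-N6 rises to a triple bond, C7-N2 rises to a double bond, C8-C9 rises to a double bond, and C9-N2 drops to a single bond. What stays behind is one six-membered ring holding one nitrogen atom, with dinitrogen as the second product.

The step drawn here, read from left to right, is a retro-Diels-Alder loss of dinitrogen from the bicyclic adduct of an azine and an alkene.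

A chemist planning around this step wants one number for its barrier, and one saddle point can carry several. How high is it in bare electronic energy? Where does it stand once vibrations and temperature enter the count? What happens to it when the method changes on the same geometries, and when a continuum medium surrounds the molecule?

A number needs a convention, and here the level is ωB97M-V/def2-TZVP//B3LYP-D3(BJ)/def2-SVP in the gas phase and the energies are given in electronic energy, unless something else is named; a barrier is counted from the reactant at its lowest located minimum. On that footing the step needs an 11.3 kcal/mol barrier in electronic energy above the reactant at its lowest located minimum at ωB97M-V/def2-TZVP//B3LYP-D3(BJ)/def2-SVP in the gas phase.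

Now the kinds of energy, one at a time. Next comes a 9.4 kcal/mol barrier in electronic energy with zero-point energy above the reactant at its lowest located minimum at ωB97M-V/def2-TZVP//B3LYP-D3(BJ)/def2-SVP in the gas phase. The following stop is a 9.7 kcal/mol barrier in enthalpy above the reactant at its lowest located minimum at ωB97M-V/def2-TZVP//B3LYP-D3(BJ)/def2-SVP in the gas phase. Then the calculation arrives at a 9.1 kcal/mol barrier in free energy (harmonic, 1 atm) above the reactant at its lowest located minimum at ωB97M-V/def2-TZVP//B3LYP-D3(BJ)/def2-SVP in the gas phase.

The treatment of low modes after Grimme gives each vibration an entropy between that of a harmonic oscillator and that of a free rotor, nearer the rotor the softer the vibration, while zero-point energy and enthalpy stay harmonic. With that treatment the step needs a 9.2 kcal/mol barrier in free energy (low modes after Grimme, 1 atm) above the reactant at its lowest located minimum at ωB97M-V/def2-TZVP//B3LYP-D3(BJ)/def2-SVP in the gas phase.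

The standard state is the remaining switch. The Grimme treatment then gives a 9.2 kcal/mol barrier in free energy (low modes after Grimme, 1 M) above the reactant at its lowest located minimum at ωB97M-V/def2-TZVP//B3LYP-D3(BJ)/def2-SVP in the gas phase.

Now keep the structures and change the method. Side by side, on the geometries optimised at B3LYP-D3(BJ)/def2-SVP, the saddle point's and those of the minima on both sides, the barrier in electronic energy above the reactant at its lowest located minimum in the gas phase comes to 7.9 kcal/mol at B3LYP-D3(BJ)/def2-SVP, 9.9 kcal/mol at M06-2X/def2-TZVP, 11.4 kcal/mol at PBE0-D3(BJ)/def2-SVP, 10.6 kcal/mol at PBE0-D3(BJ)/def2-TZVP and 11.3 kcal/mol at ωB97M-V/def2-TZVP. Taking the method of the geometries as the reference, going from B3LYP-D3(BJ)/def2-SVP to M06-2X/def2-TZVP//B3LYP-D3(BJ)/def2-SVP, in electronic energy in the gas phase, raises the barrier, counted from the reactant at its lowest located minimum, by 2.0 kcal/mol.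

The surroundings come at the end. For one solvent, going from the gas phase to a conductor-like polarizable continuum model of toluene at B3LYP-D3(BJ)/def2-SVP, in electronic energy, raises the barrier, counted from the reactant at its lowest located minimum, by 1.1 kcal/mol. For the other solvent, going from the gas phase to a conductor-like polarizable continuum model of acetonitrile at B3LYP-D3(BJ)/def2-SVP, in electronic energy, raises the barrier, counted from the reactant at its lowest located minimum, by 2.0 kcal/mol.

Past the saddle point lie the two products. The path ends with a -33.5 kcal/mol reaction energy in electronic energy between the minima at the two ends of the path at B3LYP-D3(BJ)/def2-SVP in the gas phase. The step closes with a -36.0 kcal/mol reaction energy in electronic energy between the minima at the two ends of the path at ωB97M-V/def2-TZVP//B3LYP-D3(BJ)/def2-SVP in the gas phase.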